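Let us begin with what the forecaster could see and what it could not. It has the structures and the bonds that change, and it has no number from the calculation. We put the step on the board: `n1[nH][c:6]([O-:3])c(c1-c1ccc([N+]([O-])=O)cc1)/N=N/c1ccc(cc1)OC.[Br:8][CH2:4]C=C>>COc1ccc(/N=N/c2c(-c3ccc(cc3)[N+]([O-])=O)n[nH][c:6]2[O:3][CH2:4]C=C)cc1.[Br-:8]`. The change drawn is a halide displacement at carbon by an aryloxide.

Now we read the drawing. O3 sits on C6 and bears the formal negative charge. C4 is the methylene carbon of the allyl bromide, and it carries Br8. On the product side O3 is bonded to C4, and bromide stands alone as an anion. So two bonds are at stake: O3-C4 forms and C4-Br8 breaks.

The forecaster reasoned that O3 would attack C4 from the back side and that bromide would leave in the same step. It reasoned that charge spread over the ring, the azo group and the nitrophenyl ring would make O3 a much weaker nucleophile than a simple alkoxide, though it was mistaken to include the nitrophenyl ring, which is only cross-conjugated and cannot take that charge by resonance. The forecaster judged the allyl bromide a very favourable partner, with its vinyl group beside C4 and a good leaving group. The forecaster expected the saddle point to lie near the separated molecules in electronic energy, perhaps slightly above them. It reasoned that the free-energy cost of bringing two molecules together would then set the barrier. The forecaster expected a fairly central transition state, and it guessed a length there for O3-C4 and for C4-Br8.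

Now we turn to the calculation. The neural network potential OrbMol v2 produced structures and energies. For what comes now, counting starts at the separate molecules, with gas-phase free energy (low modes after Grimme, 298 K, 1 atm), unless noted.

How high is the climb? For this one step we have a barrier of 20.1 kcal/mol. The blind guess of 12.0 kcal/mol for the barrier proved 8.1 kcal/mol too low. A single starting conformer underlies the barrier.

Next we look at the saddle point itself. For how far the bonds have changed, GFN2-xTB yielded both the charges and the Wiberg bond orders. Between the two partners, the substrate has given up charge at the saddle point, and the allyl bromide has taken up charge at the transition state. The saddle point has O3-C4 with a bond order of 0.32 in the transition state and C4-Br8 with a bond order of 0.41. Beside them stands C6-O3 with a bond order of 1.38.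

Take the new bond to oxygen. The product has O3-C4 measuring 1.47 Å at the path's product end. The saddle point shows an O3-C4 separation of 1.97 Å at the saddle point. The guess of 2.03 Å for O3-C4 turned out 0.06 Å too long.

That leaves the bond to bromine. The reactant has C4-Br8 measuring 1.98 Å at the path's start. The saddle point shows C4-Br8 at 2.57 Å in the transition structure. The forecast of 2.36 Å for C4-Br8 ended up 0.21 Å too short. The potential aims to copy ωB97M-V in def2-TZVPD.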